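Student: When ethyl azide adds to the nitro-substituted propene, what happens to the bonds along the way, and how high is the hill?

Let us begin at the reactant end, with the two molecules still as drawn. The azide is `CC[N:4]=[N+:2]=[N-:1]`. Its three nitrogens stand in a row: N4 carries the ethyl group, N2 is the middle atom with the formal positive charge, and N1 is the terminal atom with the formal negative charge. The alkene is `C[C:5]([N+](=O)[O-])=[CH2:6]`. Here C5 carries both the methyl group and the nitro group, and C6 is the methylene end.

Now look at the product, `CC[N:4]1[N:2]=[N:1][CH2:6][C@@:5]1(C)[N+](=O)[O-]`. It holds a ring of five atoms: N4, N2, N1, C6 and C5. To close it, N4-C5 forms and N1-C6 forms. Inside the alkene, C5-C6 drops to a single bond. Inside the azide, N4-N2 drops to a single bond, and the ring keeps one double bond between N2 and N1. Note which ends meet: the ethyl-bearing nitrogen joins the carbon with the nitro group, and the terminal nitrogen joins the methylene carbon. The reacting atoms form a ring of five atoms at the transition state as well.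

That leaves the questions the drawings cannot settle. Where on the path does the transition state lie? How long are the two new bonds there? Do the bonds change in one go or in separate phases? And how high is the barrier?

Two conventions are needed for what comes next. For the bonds, bond orders are Wiberg bond orders in the IAO basis. For the energies, energies are given in electronic energy at B3LYP-D3(BJ)/def2-SVP in the gas phase, unless something else is named, and a barrier is counted from the complex of the two partners.

On the course of the path, the calculation finds that along the path the bonds change in one stage. As for the location of the top, the transition state lies at 45% of the stretch of the path in which the bonds change, and judged by how far the bond changes have come, the transition state is early.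

So go to that point and look at the two gaps between the molecules, from N4 to C5 and from N1 to C6. There, 45% into the stretch of the path in which the bonds change, the electronic energy at B3LYP-D3(BJ)/def2-SVP in the gas phase stands at 18.8 kcal/mol above the complex of the two partners; N4-C5 is 2.15 Å long (bond order 0.31), N1-C6 is 2.03 Å long (0.44).

If you want a marker for each new bond separately, the computed path has one: N4-C5 is half changed at 62% of the stretch of the path in which the bonds change, and N1-C6 is half changed at 50% of that stretch.

The height of the hill is then the question. The path's own top corresponds to a barrier in electronic energy above the complex of the two partners at B3LYP-D3(BJ)/def2-SVP in the gas phase that comes to 18.8 kcal/mol. A second energy evaluation on the same geometries yields a barrier in electronic energy above the complex of the two partners at ωB97M-V/def2-TZVP//B3LYP-D3(BJ)/def2-SVP in the gas phase that comes to 22.7 kcal/mol.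

What remains is the product end. Look again at the same two contacts, now as members of the closed ring, and at where the energy stands relative to the starting complex. At this end, 99% into the stretch of the path in which the bonds change, the electronic energy at B3LYP-D3(BJ)/def2-SVP in the gas phase stands at 13.2 kcal/mol below the complex of the two partners; N4-C5 is 1.55 Å long (bond order 0.91), N1-C6 is 1.49 Å long (0.98).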